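What happens to this ring closure when the methoxymethyl group on the alkyne is replaced by a trifluoromethyl group?

Let us begin with the drawing, because a good deal can be read from it. The methoxymethyl member runs as `C[C:1](=[O:5])[CH:7]=[C:2]=[O:10].COC[C:6]#[CH:4]>>COC[c:6]1[o:5][c:1](C)[cH:7][c:2](=[O:10])[cH:4]1`. The trifluoromethyl member has the same ketene partner and the other group on C6. Two bonds form: O5-C6 and C2-C4. O5 is the carbonyl oxygen on C1, and C2 is the ketene carbon, bound to C7 and O10. On the alkyne, C4 is the terminal carbon and bears a hydrogen. The group that varies stands on C6, an atom that gains a bond.

A blind forecaster worked from these drawings alone. The forecaster reasoned that the ketene partner would be strongly electron-poor, with C2 as its electrophilic centre. The forecaster argued that the best match would be an alkyne with a nucleophilic C4. The forecaster thought a methoxymethyl group would raise the alkyne pi levels somewhat and would polarise the triple bond toward C4. A trifluoromethyl group would do the opposite and would pull density out of the triple bond. The forecaster concluded that the methoxymethyl alkyne would react through the lower barrier, and it guessed a size for the gap.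

Unless something else is named, an energy here is an electronic energy at ωB97M-V/def2-TZVP on geometries from B3LYP-D3(BJ)/def2-SVP in the gas phase, and a barrier is counted from the separated molecules. The blind forecast that the methoxymethyl member would have the lower barrier holds: the barrier in electronic energy above the separated molecules at ωB97M-V/def2-TZVP//B3LYP-D3(BJ)/def2-SVP in the gas phase for the methoxymethyl member, 20.0 kcal/mol, is lower than that for the trifluoromethyl member, 22.7 kcal/mol. As for the size of the gap, the blind forecast of 3.0 kcal/mol for the gap by which the methoxymethyl member would lie below the other, both barriers taken in electronic energy above the separated molecules at ωB97M-V/def2-TZVP//B3LYP-D3(BJ)/def2-SVP in the gas phase, came out 0.3 kcal/mol too large, which counts as a hit. Put directly, the barrier in electronic energy above the separated molecules at ωB97M-V/def2-TZVP//B3LYP-D3(BJ)/def2-SVP in the gas phase of the methoxymethyl member lies 2.7 kcal/mol below that of the trifluoromethyl member. The method used for the geometries also gives a pair of barriers. The barrier in electronic energy above the separated molecules at B3LYP-D3(BJ)/def2-SVP in the gas phase for the trifluoromethyl member, 14.7 kcal/mol, is higher than that for the methoxymethyl member, 11.8 kcal/mol.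

Now let us take the two transition states, one new bond at a time. The group stands on C6. The bond to ask about next is therefore O5-C6. In the optimised structures, O5-C6 at the transition state of the methoxymethyl member, 2.26 Å, is longer than that bond at the transition state of the trifluoromethyl member, 2.10 Å. The other new bond joins C2 to C4, at the far end of the triple bond. Here the calculation finds that C2-C4 at the transition state of the methoxymethyl member, 2.03 Å, is shorter than that bond at the transition state of the trifluoromethyl member, 2.20 Å.

Distances are one measure, and bond orders are another. Bond orders are Wiberg bond orders in the IAO basis, at B3LYP-D3(BJ)/def2-SVP. The mean share of their change in bond order that the two forming bonds have made at the transition state of the trifluoromethyl member, 22%, and that at the transition state of the methoxymethyl member, 24%, are about the same. On how evenly the two bonds change, the synchronicity at the transition state of the methoxymethyl member, 0.58, is smaller than that at the transition state of the trifluoromethyl member, 0.91. Within the methoxymethyl member, C2-C4 is further along than O5-C6 at the transition state of the methoxymethyl member. For the place of the saddle point along the path, the transition state is early in both members.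

Each path ends at its closed ring. At that end of the step, the reaction energy in electronic energy between the separate, relaxed molecules of the two sides at ωB97M-V/def2-TZVP//B3LYP-D3(BJ)/def2-SVP in the gas phase for the methoxymethyl member, -59.1 kcal/mol, is higher than that for the trifluoromethyl member, -60.3 kcal/mol.

Does the O5-C6 distance at the transition state go along with the barrier here?

In this pair the lower barrier in electronic energy above the separated molecules at ωB97M-V/def2-TZVP//B3LYP-D3(BJ)/def2-SVP in the gas phase goes with the longer O5-C6 distance at the transition state.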